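`[CH:7]#[N+:5][O-:9].C=CC(=O)[CH:8]=[CH2:3]`

The question is what chlorine in place of hydrogen on C7 does to the barrier of this ring-forming addition, and what differs at the transition state.

As drawn, C7 carries the varied group, hydrogen in the hydrogen member, `[CH:7]#[N+:5][O-:9]`, and chlorine in the chloro member, `[O-:9][N+:5]#[C:7]Cl`, and it is triple-bonded to N5, which bears O9. The partner in both, `C=CC(=O)[CH:8]=[CH2:3]`, is a ketone with two vinyl arms; in the arm that reacts, C8 stands next to the carbonyl carbon and C3 is the terminal methylene. C7-C3 and O9-C8 are the two new bonds, and they close the five-membered ring of `C=CC(=O)[C@@H:8]1[CH2:3][C:7](Cl)=[N:5][O:9]1`. The varied group sits on C7, an atom that gains a new bond.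

The forecaster reasoned that the ketone would make the reacting arm electron poor, so that the filled orbital of the other partner would feed its empty orbital. Chlorine on C7 was expected to pull electron density out of that partner and weaken this donation. The forecaster argued, mistakenly, that chlorine would also stiffen the partner against the bending it would need; chlorine in fact makes a nitrile oxide easier to bend. The forecaster concluded that the hydrogen member would have the lower barrier by a clear margin.

Barriers are counted from the separated molecules; unless something else is named they are given in electronic energy, in the gas phase, at ωB97M-V/def2-TZVP//B3LYP-D3(BJ)/def2-SVP. The blind forecast that the hydrogen member would have the lower barrier does not hold: the barrier in electronic energy above the separated molecules at ωB97M-V/def2-TZVP//B3LYP-D3(BJ)/def2-SVP in the gas phase for the chloro member, 5.2 kcal/mol, is lower than that for the hydrogen member, 10.2 kcal/mol. As to the size of the gap, the blind forecast of 1.5 kcal/mol for the gap by which the hydrogen member would lie below the other, both barriers taken in electronic energy above the separated molecules at ωB97M-V/def2-TZVP//B3LYP-D3(BJ)/def2-SVP in the gas phase, came out 6.5 kcal/mol too large. For the one change itself, the calculation has it that the barrier in electronic energy above the separated molecules at ωB97M-V/def2-TZVP//B3LYP-D3(BJ)/def2-SVP in the gas phase of the chloro member lies 5.0 kcal/mol below that of the hydrogen member.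

Now the two transition states. The bond to ask about now is C7-C3, which forms at the atom carrying the varied group. In the optimised structures, C7-C3 at the transition state of the hydrogen member, 2.15 Å, is shorter than that bond at the transition state of the chloro member, 2.26 Å. The other new bond is O9-C8, at the far end of the ring from the varied group. Bond orders are Wiberg bond orders in the IAO basis and charges are IAO charges, at B3LYP-D3(BJ)/def2-SVP. For that bond and for the atoms around it, the two members are about the same in the O9-C8 distance, the charge on O9, the charge on C3 and the charge on C8, all at the transition state. On C7 itself, the charge on C7 at the transition state of the hydrogen member, -0.13 e, is more negative than that at the transition state of the chloro member, -0.05 e. As for the position of these saddle points on the path, the transition state is early in both members. Where the step ends, in the ring products, the reaction energy in electronic energy between the separate, relaxed molecules of the two sides at ωB97M-V/def2-TZVP//B3LYP-D3(BJ)/def2-SVP in the gas phase for the hydrogen member, -49.0 kcal/mol, is higher than that for the chloro member, -60.6 kcal/mol.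

Does the C7-C3 distance at the transition state go along with the barrier here?

In this pair the lower barrier in electronic energy above the separated molecules at ωB97M-V/def2-TZVP//B3LYP-D3(BJ)/def2-SVP in the gas phase goes with the longer C7-C3 distance at the transition state.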